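I start with what is drawn: `C[C@H:5]1[CH:3]=[C:8](c2ccccn2)[O:7]1>>C/[CH:5]=[CH:3]/[C:8](c1ccccn1)=[O:7]`. The structure on the left holds a four-membered ring with one oxygen in it. The ring atoms are C5, C3, C8 and O7. C5 carries a methyl group and a hydrogen. C8 carries a pyridyl group, and C3 carries a hydrogen. C3 and C8 share the double bond of the ring. O7 is bonded to both C5 and C8. On the right, the ring is open. The methyl group stays on C5 and the pyridyl group stays on C8. O7-C5 breaks. O7-C8 rises to a double bond. C3-C5 rises to a double bond. C8-C3 drops to a single bond.

The step drawn here, read from left to right, is a four-electron ring opening of a 2H-oxete.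

How high is the barrier of this step? And which number do I quote for one saddle point? I fix my reference now. The level is ωB97M-V/def2-TZVP//B3LYP-D3(BJ)/def2-SVP in the gas phase and the energies are given in electronic energy, unless something else is named; a barrier is counted from the reactant at its lowest located minimum. The calculation gives a barrier of 25.5 kcal/mol in electronic energy above the reactant at its lowest located minimum at ωB97M-V/def2-TZVP//B3LYP-D3(BJ)/def2-SVP in the gas phase.

I walk through the kinds of energy, one at a time. With zero-point energy I have a barrier of 23.7 kcal/mol in electronic energy with zero-point energy above the reactant at its lowest located minimum at ωB97M-V/def2-TZVP//B3LYP-D3(BJ)/def2-SVP in the gas phase. For the enthalpy I write a barrier of 23.8 kcal/mol in enthalpy above the reactant at its lowest located minimum at ωB97M-V/def2-TZVP//B3LYP-D3(BJ)/def2-SVP in the gas phase.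

The free energy of activation is the difference in free energy between the saddle point and the reactant, at a given temperature and standard state. The harmonic treatment yields a barrier of 23.3 kcal/mol in free energy (harmonic, 1 atm) above the reactant at its lowest located minimum at ωB97M-V/def2-TZVP//B3LYP-D3(BJ)/def2-SVP in the gas phase. With the low modes after Grimme I note a barrier of 23.4 kcal/mol in free energy (low modes after Grimme, 1 atm) above the reactant at its lowest located minimum at ωB97M-V/def2-TZVP//B3LYP-D3(BJ)/def2-SVP in the gas phase. Now I change the standard state. The harmonic treatment then yields a barrier of 23.3 kcal/mol in free energy (harmonic, 1 M) above the reactant at its lowest located minimum at ωB97M-V/def2-TZVP//B3LYP-D3(BJ)/def2-SVP in the gas phase. With the low modes after Grimme I note a barrier of 23.4 kcal/mol in free energy (low modes after Grimme, 1 M) above the reactant at its lowest located minimum at ωB97M-V/def2-TZVP//B3LYP-D3(BJ)/def2-SVP in the gas phase.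

I repeat part of this walk at the level of the geometries themselves. There, going from electronic energy to electronic energy with zero-point energy at B3LYP-D3(BJ)/def2-SVP in the gas phase lowers the barrier, counted from the reactant at its lowest located minimum, by 1.9 kcal/mol. Likewise, going from electronic energy to free energy (harmonic, 1 atm) at B3LYP-D3(BJ)/def2-SVP in the gas phase lowers the barrier, counted from the reactant at its lowest located minimum, by 2.3 kcal/mol.

Now I keep the geometries and change only the level. The barrier in electronic energy above the reactant at its lowest located minimum in the gas phase, always with the saddle point and the minima on both sides as optimised at B3LYP-D3(BJ)/def2-SVP, comes to 22.8 kcal/mol at B3LYP-D3(BJ)/def2-SVP, 22.4 kcal/mol at B3LYP-D3(BJ)/6-31G(d), 28.4 kcal/mol at M06-2X/def2-TZVP, 26.3 kcal/mol at PBE0-D3(BJ)/def2-SVP and 25.5 kcal/mol at ωB97M-V/def2-TZVP. I set each one against the level of the geometries. To begin with, going from B3LYP-D3(BJ)/def2-SVP to B3LYP-D3(BJ)/6-31G(d)//B3LYP-D3(BJ)/def2-SVP, in electronic energy in the gas phase, moves the barrier, counted from the reactant at its lowest located minimum, by 0.4 kcal/mol, which counts as about the same. Next, going from B3LYP-D3(BJ)/def2-SVP to M06-2X/def2-TZVP//B3LYP-D3(BJ)/def2-SVP, in electronic energy in the gas phase, raises the barrier, counted from the reactant at its lowest located minimum, by 5.6 kcal/mol. Then, going from B3LYP-D3(BJ)/def2-SVP to PBE0-D3(BJ)/def2-SVP//B3LYP-D3(BJ)/def2-SVP, in electronic energy in the gas phase, raises the barrier, counted from the reactant at its lowest located minimum, by 3.5 kcal/mol.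

I turn to the surrounding medium. Going from the gas phase to a conductor-like polarizable continuum model of acetonitrile at B3LYP-D3(BJ)/def2-SVP, in electronic energy, lowers the barrier, counted from the reactant at its lowest located minimum, by 1.6 kcal/mol. In turn, going from the gas phase to the SMD (solvation model based on density) continuum model of acetonitrile at B3LYP-D3(BJ)/def2-SVP, in electronic energy, lowers the barrier, counted from the reactant at its lowest located minimum, by 1.3 kcal/mol. I change the solvent. Going from the gas phase to a conductor-like polarizable continuum model of toluene at B3LYP-D3(BJ)/def2-SVP, in electronic energy, moves the barrier, counted from the reactant at its lowest located minimum, by 0.8 kcal/mol, which counts as about the same. In turn, going from the gas phase to the SMD (solvation model based on density) continuum model of toluene at B3LYP-D3(BJ)/def2-SVP, in electronic energy, moves the barrier, counted from the reactant at its lowest located minimum, by 0.6 kcal/mol, which counts as about the same.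

Where does the step lead? I find a reaction energy of -28.8 kcal/mol in electronic energy between the minima at the two ends of the path at B3LYP-D3(BJ)/def2-SVP in the gas phase. The step has a reaction energy of -24.7 kcal/mol in electronic energy between the minima at the two ends of the path at ωB97M-V/def2-TZVP//B3LYP-D3(BJ)/def2-SVP in the gas phase.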